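In `C[S@:2](=[O:7])[S:3][CH2:6]CC#N>>C[S:2][OH:7].N#CC[CH:6]=[S:3]`, one bond has to be made, H6-O7, and two have to be broken, H6-C6 and S3-S2. In the reactant, `C[S@:2](=[O:7])[S:3][CH2:6]CC#N`, S2 bears a methyl group, is doubly bonded to O7 and singly bonded to S3, and S3 is joined to C6, which carries H6 and a chain ending in the cyano group. The right-hand side of the drawing shows `C[S:2][OH:7]`, in which O7 carries the former H6, and `N#CC[CH:6]=[S:3]`, in which C6 and S3 are doubly bonded. The step drawn here, read from left to right, is a syn elimination of a thiosulfinate over five centres, giving a thiocarbonyl compound and a sulfenic acid.

The drawing also touches S2-O7 and C6-S3: S2-O7 drops to a single bond, and C6-S3 rises to a double bond. O7 is joined to S2, S2 to S3, S3 to C6 and C6 to H6, so the hydrogen passes to O7 across a cycle. In the calculated transition state, these reacting atoms form a ring of five atoms. What the drawing leaves open is where that transition state lies, how the bonds stand there, how high it is, and in what order the bonds change. The level is B3LYP-D3(BJ)/def2-SVP in the gas phase, the energies are given in electronic energy and a barrier is counted from the minimum at the reactant end of the path, unless something else is named. The bond orders are of Wiberg's kind, in the IAO basis.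

Where, then, does the transition state lie on the path? 49% of the stretch of the path in which the bonds change lies before the transition state. How far have the bond changes come there? Judged by how far the bond changes have come at the transition state, 56% on average (under 40% early, over 60% late), the transition state is central; the per cent of the stretch says where it lies on the way, which is another measure. How do H6-O7, H6-C6 and S3-S2 stand at that place? 49% of the way along the stretch of the path in which the bonds change, the electronic energy at B3LYP-D3(BJ)/def2-SVP in the gas phase lies 16.1 kcal/mol above the minimum at the reactant end of the path; H6-O7 measures 1.18 Å (bond order 0.50), H6-C6 measures 1.43 Å (0.39), S3-S2 measures 2.58 Å (0.43). For the height of this saddle point, the calculation gives a barrier of 16.1 kcal/mol at B3LYP-D3(BJ)/def2-SVP in the gas phase, in electronic energy, above the minimum at the reactant end of the path. Beside this figure stands a barrier of 26.1 kcal/mol at ωB97M-V/def2-TZVP//B3LYP-D3(BJ)/def2-SVP in the gas phase, in electronic energy, above the minimum at the reactant end of the path.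

The hydrogen H6 has two bonds in play, H6-C6 and H6-O7. Do they change one after the other, or as a pair? Along the path H6-C6 and H6-O7 change together. How do the two compare at the transition state? At the transition state, H6-C6 and H6-O7 are about equally far along. And at what place on the stretch does each of the three drawn bonds reach its midpoint? H6-O7 is half changed at 47% of the stretch of the path in which the bonds change, H6-C6 is half changed at 46% of that stretch, and S3-S2 is half changed at 49% of that stretch. The path runs in one stage.

Then the place to look is H6, between O7 and C6, and the bond S3-S2. 100% of the way along the stretch of the path in which the bonds change, the electronic energy at B3LYP-D3(BJ)/def2-SVP in the gas phase lies 11.7 kcal/mol above the minimum at the reactant end of the path; H6-O7 measures 0.99 Å (bond order 0.78), H6-C6 measures 1.94 Å (0.09), S3-S2 measures 2.82 Å (0.20). The step as drawn carries an 11.1 kcal/mol reaction energy at B3LYP-D3(BJ)/def2-SVP in the gas phase, in electronic energy, between the minima at the two ends of the path. A basis as small as def2-SVP describes oxidised sulfur poorly. This step's reaction energy is better taken from ωB97M-V/def2-TZVP, which on the same geometries gives +20.0 kcal/mol.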